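A: Start with what is drawn, the reactant `O=[N+]([O-])c1ccc([C:7]([O:9][CH2:5][CH:2]=[CH2:1])=[CH2:4])cc1` and its counterpart `C[Si](C)(C)C[C:7]([O:9][CH2:5][CH:2]=[CH2:1])=[CH2:4]`. In each, C7 bears O9 and the methylene end C4, and O9 is joined through C5 to C2 and then to the terminal C1. The one group that varies stands on C7: 4-nitrophenyl in one member, (trimethylsilyl)methyl in the other.

B: And the bonds that change?

A: Written out for the 4-nitrophenyl member, the step is `O=[N+]([O-])c1ccc([C:7]([O:9][CH2:5][CH:2]=[CH2:1])=[CH2:4])cc1>>O=[N+]([O-])c1ccc([C:7](=[O:9])[CH2:4][CH2:1][CH:2]=[CH2:5])cc1`. C4-C1 forms and O9-C5 breaks. C7-O9 and C2-C5 rise to double bonds, and C4-C7 and C1-C2 drop to single bonds.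

B: Does the varied group sit on an atom of those two bonds, C4-C1 and O9-C5?

A: C7 is an end of neither. C7 is bonded to C4 and to O9, so the group sits one atom away from both of them.

B: What would one expect from the structures alone?

A: The forecaster reasoned that the carbon-oxygen bond would break ahead of the forming carbon-carbon bond, with negative charge gathering on O9. The forecaster mistakenly held that the 4-nitrophenyl group should spread that charge into its ring and nitro group, but the ring sits on C7, the middle carbon of the enolate-like unit, and resonance shares the charge on O9 only with C4. The forecaster also reasoned that the aryl group should conjugate with the forming carbonyl. The forecaster judged that this would outweigh the conjugation already present in the reactant. The (trimethylsilyl)methyl group should act as an alkyl substituent offering C7 no such help. The forecaster expected the 4-nitrophenyl member to have the lower barrier, and it guessed how wide the gap would be.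

B: And the barriers?

A: Unless something else is named, an energy here is an electronic energy at ωB97M-V/def2-TZVP on geometries from B3LYP-D3(BJ)/def2-SVP in the gas phase and a barrier is counted from the reactant at its lowest located minimum. The blind forecast that the 4-nitrophenyl member would have the lower barrier holds: the barrier in electronic energy above the reactant at its lowest located minimum at ωB97M-V/def2-TZVP//B3LYP-D3(BJ)/def2-SVP in the gas phase for the (trimethylsilyl)methyl member, 32.0 kcal/mol, is higher than that for the 4-nitrophenyl member, 29.4 kcal/mol. On the size of the gap, the blind forecast of 2.0 kcal/mol for the gap by which the 4-nitrophenyl member would lie below the other, both barriers taken in electronic energy above the reactant at its lowest located minimum at ωB97M-V/def2-TZVP//B3LYP-D3(BJ)/def2-SVP in the gas phase, came out 0.6 kcal/mol too small, which counts as a hit.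

B: Put as one step from member to member?

A: In the calculation, the barrier in electronic energy above the reactant at its lowest located minimum at ωB97M-V/def2-TZVP//B3LYP-D3(BJ)/def2-SVP in the gas phase of the (trimethylsilyl)methyl member lies 2.6 kcal/mol above that of the 4-nitrophenyl member.

B: Now the transition states. The group stands next to C4 and O9, so take C4-C1 and then O9-C5. How far has each come?

A: The charges are IAO charges and the bond orders are of Wiberg's kind, in the IAO basis, at B3LYP-D3(BJ)/def2-SVP. The two members are about the same in the share of its change in bond order that C4-C1 has made, the share of its change in bond order that O9-C5 has made, the charge on O9, the charge on C5 and the charge on C1, all at the transition state.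

B: Take one member on its own, the (trimethylsilyl)methyl one. How do its two bonds stand?

A: The calculation has it that at the transition state of the (trimethylsilyl)methyl member, C4-C1 is less advanced than O9-C5. As for the place on the path, the transition state is central in both members.

B: What about C4 itself, the atom next to the varied position that takes the new bond?

A: The 4-nitrophenyl member carries a charge of -0.30 e on C4 at the transition state of the 4-nitrophenyl member, and the (trimethylsilyl)methyl member carries a charge of -0.32 e on C4 at the transition state of the (trimethylsilyl)methyl member.

B: Where does the step end?

A: In the ketones `[CH2:5]=[CH:2][CH2:1][CH2:4][C:7](=[O:9])c1ccc([N+](=O)[O-])cc1` and `[CH2:5]=[CH:2][CH2:1][CH2:4][C:7](=[O:9])C[Si](C)(C)C`, where C7 bears the carbonyl oxygen O9 and the chain ends in the new double bond between C2 and C5. For these two, the reaction energy in electronic energy between the reactant and the product, each at its lowest located minimum at ωB97M-V/def2-TZVP//B3LYP-D3(BJ)/def2-SVP in the gas phase for the 4-nitrophenyl member, -19.7 kcal/mol, is higher than that for the (trimethylsilyl)methyl member, -22.1 kcal/mol.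

B: One last pair of barriers, from the calculation that gave the geometries?

A: The barrier in electronic energy above the reactant at its lowest located minimum at B3LYP-D3(BJ)/def2-SVP in the gas phase for the (trimethylsilyl)methyl member, 27.5 kcal/mol, is higher than that for the 4-nitrophenyl member, 24.2 kcal/mol.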